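`c1c[n:6][c:5]([N:1]=[N+:3]=[N-:9])cc1C1CC1`

Let us start with what we can read off the drawing. We have a pyridine ring, and its nitrogen is N6. The ring carbon C5 stands beside N6 and carries an azide chain through N1, which runs on to N3 and ends at N9. On the carbon para to N6 we find a cyclopropyl group. We write the step out in full: `c1c[n:6][c:5]([N:1]=[N+:3]=[N-:9])cc1C1CC1>>c1c[n:6]2[n:9][n:3][n:1][c:5]2cc1C1CC1`.

The step drawn here, read from left to right, is an azide-tetrazole ring closure.

On the drawing, N6-N9 forms as the one new bond, and no bond breaks. The product as drawn carries a five-membered tetrazole ring fused to the six-membered pyridine ring.

What should this closure cost? The forecaster reasoned that the azide chain has to bend and that the lone pair of N6 has to swing toward N9. It expected the transition state to pay for bending a stiff cumulated chain and for partly disrupting the pyridine ring. Turning the azide from the conformer pointing away from N6 into the one pointing toward it should add its own cost. The forecaster judged the cyclopropyl group a mild donor that should trim the barrier slightly. It expected that group to tip the balance a bit toward the fused product as well. The forecaster thought that the new sigma bond and the tetrazole ring would nearly cancel the lost stabilization of the azide and the disturbed pyridine. It expected the fused product to end up downhill of the azide.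

Time to put energies on the board. The level is ωB97M-V/def2-TZVP//B3LYP-D3(BJ)/def2-SVP in the gas phase and the energies are given in electronic energy, unless something else is named; a barrier is counted from the reactant at its lowest located minimum. The calculation gives a barrier in electronic energy above the reactant at its lowest located minimum at ωB97M-V/def2-TZVP//B3LYP-D3(BJ)/def2-SVP in the gas phase that comes to 20.0 kcal/mol. The blind forecast of 22.0 kcal/mol for the barrier in electronic energy above the reactant at its lowest located minimum at ωB97M-V/def2-TZVP//B3LYP-D3(BJ)/def2-SVP in the gas phase was 2.0 kcal/mol too high, which counts as a hit.

Now we walk through the kinds of energy for this one saddle point. The next line on our board carries a barrier in electronic energy with zero-point energy above the reactant at its lowest located minimum at ωB97M-V/def2-TZVP//B3LYP-D3(BJ)/def2-SVP in the gas phase that comes to 19.5 kcal/mol. For enthalpy we write a barrier in enthalpy above the reactant at its lowest located minimum at ωB97M-V/def2-TZVP//B3LYP-D3(BJ)/def2-SVP in the gas phase that comes to 18.9 kcal/mol. Free energy comes in as a barrier in free energy (harmonic, 1 atm) above the reactant at its lowest located minimum at ωB97M-V/def2-TZVP//B3LYP-D3(BJ)/def2-SVP in the gas phase that comes to 20.2 kcal/mol. The change of standard state leaves us with a barrier in free energy (harmonic, 1 M) above the reactant at its lowest located minimum at ωB97M-V/def2-TZVP//B3LYP-D3(BJ)/def2-SVP in the gas phase that comes to 20.2 kcal/mol.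

The treatment of low modes after Grimme places each vibration's entropy between that of a harmonic oscillator and that of a free rotor, closer to the rotor the softer the vibration, while zero-point energy and enthalpy stay harmonic. That treatment gives us a barrier in free energy (low modes after Grimme, 1 atm) above the reactant at its lowest located minimum at ωB97M-V/def2-TZVP//B3LYP-D3(BJ)/def2-SVP in the gas phase that comes to 20.1 kcal/mol. At the other standard state we write a barrier in free energy (low modes after Grimme, 1 M) above the reactant at its lowest located minimum at ωB97M-V/def2-TZVP//B3LYP-D3(BJ)/def2-SVP in the gas phase that comes to 20.1 kcal/mol.

Where does the step lead? We start from a reaction energy of 1.6 kcal/mol in electronic energy between the minima at the two ends of the path at B3LYP-D3(BJ)/def2-SVP in the gas phase. We then note a reaction energy of -4.0 kcal/mol in electronic energy between the minima at the two ends of the path at ωB97M-V/def2-TZVP//B3LYP-D3(BJ)/def2-SVP in the gas phase. We also have a reaction energy of -4.4 kcal/mol in electronic energy between the separate, relaxed molecules of the two sides at ωB97M-V/def2-TZVP//B3LYP-D3(BJ)/def2-SVP in the gas phase. The blind forecast of -3.0 kcal/mol for the reaction energy in electronic energy between the separate, relaxed molecules of the two sides at ωB97M-V/def2-TZVP//B3LYP-D3(BJ)/def2-SVP in the gas phase was 1.4 kcal/mol too high, which counts as a hit.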